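`Cl/[CH:7]=[CH:4]\[CH:9]=[CH2:8].N#C[C:6]#[C:2]C#N`

The ring of atoms in which the bonds change holds six carbons at the saddle point, taken in turn C8, C9, C4, C7, C2 and C6, and these labels stand in the reaction as drawn: `Cl/[CH:7]=[CH:4]\[CH:9]=[CH2:8].N#C[C:6]#[C:2]C#N>>N#C[C:6]1=[C:2](C#N)[C@@H:7](Cl)[CH:4]=[CH:9][CH2:8]1`. The step drawn here, read from left to right, is a Diels-Alder reaction with an alkyne as the dienophile.

The diene is `Cl/[CH:7]=[CH:4]\[CH:9]=[CH2:8]`, and its chain of four carbons runs C8, C9, C4, C7. C8 is a terminal methylene carbon, C9 and C4 carry one hydrogen each, and C7 carries one hydrogen and the chlorine atom. As drawn, the chain has two double bonds, C8-C9 and C4-C7, joined by the single bond C4-C9. The chlorine atom on C7 and the carbon C9 stand on the same side of the C4-C7 double bond.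

The alkyne is dicyanoacetylene, `N#C[C:6]#[C:2]C#N`. Its triple bond lies between C6 and C2, each of these two carbons carries one cyano group, and the molecule has no hydrogen.

Two bonds form in this step. C8-C6 is a new bond from the methylene end of the diene to one alkyne carbon, and C7-C2 is a new bond from the chlorine-bearing end to the other. C8-C9 drops to a single bond. C4-C7 drops to a single bond. C4-C9 rises to a double bond. C6-C2, a triple bond in the alkyne, is a double bond in the product. No bond breaks as drawn.

The product, `N#C[C:6]1=[C:2](C#N)[C@@H:7](Cl)[CH:4]=[CH:9][CH2:8]1`, contains a new six-membered carbon ring whose two double bonds are C4-C9 and C6-C2. In that ring, C7 bears hydrogen and chlorine and is a stereocentre, drawn with one configuration, while C6 and C2 each bear a cyano group.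

B3LYP-D3(BJ)/def2-SVP for energies, geometries and harmonic frequencies alike, ideal gases at 298.15 K and 1 atm each; in this class two molecules meet at the saddle point, and barriers count from the separated molecules. A Gibbs free energy of activation adds to the electronic barrier the changes in zero-point energy, thermal enthalpy and, times minus the temperature, entropy. 17.2 kcal/mol in electronic energy, 29.3 kcal/mol in free energy: a correction of +12.1 kcal/mol. By itself the entropy term is +11.9 kcal/mol: two molecules that moved freely are one unit at the saddle point, and that motion is now vibration. In the 78 reactions counted for this class the median correction is +12.2 kcal/mol, four in five from +11.3 kcal/mol to +12.6 kcal/mol; here it lies inside that range. Adding 12.2 kcal/mol to the electronic barrier of each of these reactions gave the one in free energy to within 0.9 kcal/mol in at least four cases in five: the margin to keep. Here: 17.2 kcal/mol plus 12.2 kcal/mol makes 29.4 kcal/mol, against 29.3 kcal/mol computed: 0.1 kcal/mol apart, inside the margin.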